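`O=[S:8]1(=O)[CH2:3][CH:2]=[C:5](c2ccc(Cl)cc2)[CH2:4]1`

Two oxygens sit on S8 and a para-chlorophenyl group sits on C5 in the step `O=[S:8]1(=O)[CH2:3][CH:2]=[C:5](c2ccc(Cl)cc2)[CH2:4]1>>O=[S:8]=O.Clc1ccc([C:5]([CH:2]=[CH2:3])=[CH2:4])cc1`. The step drawn here, read from left to right, is a cheletropic loss of sulfur dioxide from a 3-sulfolene to a diene.

The reactant is a five-membered ring of one sulfur and four carbons, and every species in the step is drawn neutral, with no formal charge on any atom. S8 carries two doubly bonded oxygens and has two ring bonds, one to C3 and one to C4. C3 and C4 are methylene carbons, each bearing two hydrogens and no further substituent. C3 is bonded to C2, a ring carbon with one hydrogen. C4 is bonded to C5, which bears no hydrogen and carries the aryl group. The one carbon-carbon double bond of the ring joins C2 and C5, which places the aryl group on an alkene carbon directly next to C4, while C2 stands between that carbon and C3. The two methylene carbons on sulfur are therefore different as drawn. The chlorine stands para on the aryl ring, and neither it nor the aryl ring has a bond on the list of changes.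

Two bonds break, C3-S8 and C4-S8, and S8 departs as sulfur dioxide with both of its oxygens still attached. C3-C2 rises to a double bond, C5-C4 rises to a double bond, and C2-C5 drops to a single bond. No hydrogen changes its carbon. In the open-chain diene, C3 and C4 are terminal methylene ends, and the aryl group stands on internal C5.

Counted from the reactant at its lowest located minimum: electronic energies, gas phase, geometries from B3LYP-D3(BJ)/def2-SVP throughout. This step's barrier reads 20.0 kcal/mol at B3LYP-D3(BJ)/def2-SVP and 25.1 kcal/mol at B3LYP-D3(BJ)/def2-TZVP, a move by +5.1 kcal/mol. Its class, 477 steps computed alike, has a median of +5.2 kcal/mol for that change, with eight of ten from +3.7 kcal/mol to +6.3 kcal/mol: this step lies inside that span. For a next step of this class computed alike: add the class's median to the barrier at B3LYP-D3(BJ)/def2-SVP and allow for 1.5 kcal/mol: so near the sum came to the barrier at B3LYP-D3(BJ)/def2-TZVP in eight of ten or more of these steps. On this step itself 20.0 kcal/mol with the median added gives 25.2 kcal/mol, 0.1 kcal/mol from the 25.1 kcal/mol at B3LYP-D3(BJ)/def2-TZVP: within that allowance. With the geometries unchanged, a better level, ωB97M-V/def2-TZVP, gives this step a barrier of 33.8 kcal/mol.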